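`N#CCC[C:3](CCC#N)=[O+:1][O-:6].C[OH:5]`

We have three bonds to write on the board: C3-O5 forms, O6-H5 forms and O5-H5 breaks, and the whole change is `N#CCC[C:3](CCC#N)=[O+:1][O-:6].C[OH:5]>>C[O:5][C:3](CCC#N)(CCC#N)[O:1][OH:6]`.

The step drawn here, read from left to right, is a gas-phase addition of the O-H bond of a single water or alcohol molecule across a carbonyl oxide.

Let us read the partners. In `N#CCC[C:3](CCC#N)=[O+:1][O-:6]` the central carbon C3 carries two identical chains, each of two methylene groups ending in a cyano group, and it is doubly bonded to O1. O1 bears the formal positive charge and is joined to O6, which bears the formal negative charge. The other partner, `C[OH:5]`, has a methyl group on O5, and O5 holds H5. Now the right-hand side, `C[O:5][C:3](CCC#N)(CCC#N)[O:1][OH:6]`. C3 has four single bonds there: to the two chains, to O5 and to O1. O5 keeps its methyl group, O1 stays joined to O6, and O6 holds the former H5, so both formal charges are gone. C3-O1 drops to a single bond. C3 has three neighbours on the left of the arrow and four on the right. As drawn, H5 passes from O5 to O6 and O5 joins C3.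

What we want from the path is where the saddle point lies, how high it stands and how the bonds move relative to one another. Two conventions go on the board. Barriers are counted from the complex of the two partners; unless something else is named they are given in electronic energy, in the gas phase, at B3LYP-D3(BJ)/def2-SVP. Charges are IAO charges and bond orders are Wiberg bond orders in the IAO basis.

We follow the path from the reactant end, and the atoms to watch are C3, O5, O6 and H5: at 4% of the stretch of the path in which the bonds change the electronic energy at B3LYP-D3(BJ)/def2-SVP in the gas phase is 4.4 kcal/mol above the complex of the two partners, with C3-O5 at 2.37 Å (bond order 0.11), O6-H5 at 1.71 Å (0.14), O5-H5 at 1.00 Å (0.73).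

Where does the transition state lie? The transition state comes at 35% of the stretch of the path in which the bonds change. How high is that saddle point? The calculation finds a barrier of 6.8 kcal/mol in electronic energy above the complex of the two partners at B3LYP-D3(BJ)/def2-SVP in the gas phase. Beside it stands a barrier of 6.1 kcal/mol in electronic energy above the complex of the two partners at ωB97M-V/def2-TZVP//B3LYP-D3(BJ)/def2-SVP in the gas phase. The path has a single stage.

How far have the bond changes come at this saddle point? Judged by how far the bond changes have come at the transition state, 27% on average (under 40% early, over 60% late), the transition state is early; the per cent of the stretch says where it lies on the way, which is another measure.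

Now H5 and its two oxygen atoms. Do O6-H5 and O5-H5 change one after the other or as a pair? Along the path O6-H5 and O5-H5 change together. Which of these two has come further at the transition state? At the transition state, O6-H5 and O5-H5 are about equally far along. And where does each of the three drawn bonds reach the midpoint of its change? C3-O5 reaches half of its change at 45% of the stretch of the path in which the bonds change, O6-H5 reaches half of its change at 43% of that stretch, and O5-H5 reaches half of its change at 43% of that stretch.

Then we look again at C3-O5, O6-H5 and O5-H5: at 77% of the stretch of the path in which the bonds change the electronic energy at B3LYP-D3(BJ)/def2-SVP in the gas phase is 15.7 kcal/mol below the complex of the two partners, with C3-O5 at 1.64 Å (bond order 0.79), O6-H5 at 0.99 Å (0.75), O5-H5 at 1.66 Å (0.12).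

At 77% of that stretch the path is not yet at its end: the energy there lies 14.0 kcal/mol above the minimum at the product end of the path. The calculation gives a reaction energy of -29.7 kcal/mol in electronic energy between the minima at the two ends of the path at B3LYP-D3(BJ)/def2-SVP in the gas phase.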